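Question: for the step `c1ccc([N-:8][N+:4]#[CH:7])cc1.N#CC[CH:3]=[CH2:6]>>N#CC[C@H:3]1[CH:7]=[N:4][N:8](c2ccccc2)[CH2:6]1`, how far does the barrier differ from level to level of theory on the same structures?

Answer: Two bonds have to be made, C7-C3 and N8-C6, and no bond is drawn as breaking outright. C7-N4 drops to a double bond and C3-C6 drops to a single bond. In one reactant, C7 bears a single hydrogen and is joined to N4, which carries the formal positive charge. N4 is joined in turn to N8, which carries the formal negative charge and the phenyl ring. In the other reactant, C3 bears the cyanomethyl group and C6 is the methylene end. Joining C7 to C3 and N8 to C6 closes a five-membered ring of C3, C7, N4, N8 and C6, and the product carries no formal charges. At the saddle point the reacting atoms form a ring of five atoms. The step drawn here, read from left to right, is a 1,3-dipolar cycloaddition of a nitrile imine to an alkene.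

The saddle point and the minima on both sides were optimised at B3LYP-D3(BJ)/def2-SVP. The other two levels, M06-2X/6-311+G(d,p) and ωB97M-V/def2-TZVP, are single points on those geometries. Three things are open. What does leaving the geometry's own level do to the barrier? How high is the barrier at each level? And what do these levels give for the energy between the two sides of the reaction?

What follows is electronic energy at B3LYP-D3(BJ)/def2-SVP in the gas phase, with each barrier counted from the separated molecules, wherever nothing else is named. Take the shifts one level at a time. Set against B3LYP-D3(BJ)/def2-SVP, M06-2X/6-311+G(d,p)//B3LYP-D3(BJ)/def2-SVP raises the barrier, counted from the separated molecules, by 2.5 kcal/mol; both barriers are in electronic energy in the gas phase. The second single-point level comes next. Set against B3LYP-D3(BJ)/def2-SVP, ωB97M-V/def2-TZVP//B3LYP-D3(BJ)/def2-SVP raises the barrier, counted from the separated molecules, by 3.3 kcal/mol; both barriers are in electronic energy in the gas phase.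

The barriers themselves come in the same order, beginning with the level of the geometry. The saddle point stands at a barrier of 2.4 kcal/mol above the separated molecules, in electronic energy at B3LYP-D3(BJ)/def2-SVP in the gas phase. On the same structures, the calculation then has a barrier of 4.9 kcal/mol above the separated molecules, in electronic energy at M06-2X/6-311+G(d,p)//B3LYP-D3(BJ)/def2-SVP in the gas phase. The third level assigns the step a barrier of 5.7 kcal/mol above the separated molecules, in electronic energy at ωB97M-V/def2-TZVP//B3LYP-D3(BJ)/def2-SVP in the gas phase.

The remaining question concerns the two ends of the path, the reactants and the ring product, with the saddle point left aside. At the level of the geometry, the step has a reaction energy of -64.0 kcal/mol between the separate, relaxed molecules of the two sides, in electronic energy at B3LYP-D3(BJ)/def2-SVP in the gas phase. The next level assigns it a reaction energy of -67.8 kcal/mol between the separate, relaxed molecules of the two sides, in electronic energy at M06-2X/6-311+G(d,p)//B3LYP-D3(BJ)/def2-SVP in the gas phase. The third level assigns it a reaction energy of -68.1 kcal/mol between the separate, relaxed molecules of the two sides, in electronic energy at ωB97M-V/def2-TZVP//B3LYP-D3(BJ)/def2-SVP in the gas phase.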